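Start with what the drawing settles. The reaction is `N#Cc1cccc([N:3]=[N+:4]=[N-:1])c1.FC(F)(F)OC[C:2]#[CH:9]>>N#Cc1cccc(-[n:3]2[n:4][n:1][cH:9][c:2]2COC(F)(F)F)c1`. The azide `N#Cc1cccc([N:3]=[N+:4]=[N-:1])c1` stays as it is, and the alkyne `[CH:9]#[C:2]COC(F)(F)F` gives way to `[CH:9]#[C:2]CC(F)(F)F`. What sits on the reacting atoms? N3 carries the aryl ring with its cyano group, C9 carries one hydrogen, and C2 carries a methylene group. On that methylene the two members part: it bears the trifluoromethoxy group in one and the trifluoromethyl group in the other. The varied group is attached to the neighbour of C2, and neither that neighbour nor the group gains a bond. Both members form the same two bonds, N3-C2 and N1-C9.

What should such a change do to the barrier? The forecaster reasoned that neither group would be conjugated with the triple bond. It expected each to act on C2 and C9 by induction through one saturated carbon. The forecaster judged both groups strongly withdrawing, and it expected a very similar polarization of the alkyne in the two members. The forecaster concluded that the two barriers would come out about the same, with a small residual gap between them and no direction to assign.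

Energies are given in electronic energy at ωB97M-V/def2-TZVP//B3LYP-D3(BJ)/def2-SVP in the gas phase and a barrier is counted from the separated molecules, unless something else is named. As to direction, the blind forecast that the two barriers would come out about the same does not hold: the barrier in electronic energy above the separated molecules at ωB97M-V/def2-TZVP//B3LYP-D3(BJ)/def2-SVP in the gas phase for the trifluoromethyl member, 19.9 kcal/mol, is higher than that for the trifluoromethoxy member, 17.7 kcal/mol. The blind forecast of 0.5 kcal/mol for the gap between the two barriers in electronic energy above the separated molecules at ωB97M-V/def2-TZVP//B3LYP-D3(BJ)/def2-SVP in the gas phase came out 1.7 kcal/mol too small. In the calculation, the barrier in electronic energy above the separated molecules at ωB97M-V/def2-TZVP//B3LYP-D3(BJ)/def2-SVP in the gas phase of the trifluoromethyl member lies 2.2 kcal/mol above that of the trifluoromethoxy member.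

What has to be looked at now? Each member's transition state, bond by bond, and then the atom that carries the methylene group. Charges are IAO charges and bond orders are Wiberg bond orders in the IAO basis, at B3LYP-D3(BJ)/def2-SVP. To begin with the position on the path, the transition state is early in both members. The methylene stands on C2. The bond to ask about is N3-C2, then N1-C9, and then the charges on the atoms that take part. How far has each bond come, and do the two members part on any of this? The two members are about the same in the share of its change in bond order that N3-C2 has made, the share of its change in bond order that N1-C9 has made, the charge on N3, the charge on N1 and the charge on C9, all at the transition state.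

C2 itself remains to be asked about. The optimised structures show C2 with a charge of -0.03 e at the transition state of the trifluoromethoxy member, beside C2 with a charge of -0.01 e at the transition state of the trifluoromethyl member.

Where does each step end, once N3-C2 and N1-C9 have formed? The reaction energy in electronic energy between the separate, relaxed molecules of the two sides at ωB97M-V/def2-TZVP//B3LYP-D3(BJ)/def2-SVP in the gas phase for the trifluoromethyl member, -70.6 kcal/mol, is higher than that for the trifluoromethoxy member, -72.8 kcal/mol.

One question stays open: does the difference between the barriers hang on the level of theory? The barrier in electronic energy above the separated molecules at B3LYP-D3(BJ)/def2-SVP in the gas phase for the trifluoromethoxy member, 11.0 kcal/mol, is lower than that for the trifluoromethyl member, 13.4 kcal/mol.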